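Start with the drawing: `CO[C:8](=[CH2:1])/[CH:6]=[CH:7]/C.C[C:4]#[C:9]C#N>>CO[C:8]1=[CH:6][C@@H:7](C)[C:4](C)=[C:9](C#N)[CH2:1]1`. C1 is a bare methylene end, bonded to C8, which carries a methoxy group. C6 has only a hydrogen, and C7 carries a methyl group. On the triple bond, C4 bears a methyl group and C9 bears the cyano group. C1-C9 forms and C7-C4 forms in the same step. C8-C6 rises to a double bond, while C1-C8 and C6-C7 each drop to a single bond. The triple bond C9-C4 becomes a double bond. The drawn product holds a ring of six carbon atoms.

As drawn, from left to right, this step is a Diels-Alder reaction with an alkyne as the dienophile.

The forecaster reasoned that the methoxy group on C8 would make C1 the nucleophilic end of the diene. It reasoned that the cyano group would make C4 the electrophilic end of the triple bond. The forecaster judged the drawn pairing of C1 with C9 to be mismatched. It thought that bringing the methyl-bearing C7 and C4 together would cost energy as well. Both effects should raise the barrier. The forecaster expected the step to release a great deal of energy on turning the triple bond into a double bond and two new single bonds. It expected conjugation of the new ring double bond with the cyano group to help, and it thought the mismatch would matter little for the product.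

Now for figures. Unless the sentence names something else, read every energy as electronic energy at ωB97M-V/def2-TZVP on geometries from B3LYP-D3(BJ)/def2-SVP in the gas phase and every barrier as measured from the separated molecules. The calculation gives a 25.1 kcal/mol barrier at ωB97M-V/def2-TZVP//B3LYP-D3(BJ)/def2-SVP in the gas phase, in electronic energy, above the separated molecules. The blind forecast of 24.0 kcal/mol for the barrier in electronic energy above the separated molecules at ωB97M-V/def2-TZVP//B3LYP-D3(BJ)/def2-SVP in the gas phase proved 1.1 kcal/mol too low, which counts as a hit.

The same saddle point also carries a 27.5 kcal/mol barrier at ωB97M-V/def2-TZVP//B3LYP-D3(BJ)/def2-SVP in the gas phase, in electronic energy, above the complex of the two partners. The method used for the geometries can compare the two starting points as well. Counted from the complex of the two partners the barrier in electronic energy at B3LYP-D3(BJ)/def2-SVP in the gas phase is 3.2 kcal/mol higher than counted from the separated molecules. One caution: in a basis of this size each partner borrows the other's basis functions once the two are close, which lowers the complex and the transition state by a few kcal/mol against the separated molecules (basis-set superposition).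

Now hold the structures still and change only the method. Keeping the structures of the saddle point and of the minima on both sides as B3LYP-D3(BJ)/def2-SVP gave them, the barrier in electronic energy above the separated molecules in the gas phase is 19.6 kcal/mol at B3LYP-D3(BJ)/def2-SVP, 28.1 kcal/mol at B3LYP/6-31G(d), 22.5 kcal/mol at M06-2X/6-31G(d), 18.2 kcal/mol at PBE0-D3(BJ)/def2-SVP and 25.1 kcal/mol at ωB97M-V/def2-TZVP. Take the shifts one at a time. With B3LYP-D3(BJ)/def2-SVP as the reference, B3LYP/6-31G(d)//B3LYP-D3(BJ)/def2-SVP gives a barrier, counted from the separated molecules, that is 8.5 kcal/mol higher, in electronic energy in the gas phase. The second comparison is that with B3LYP-D3(BJ)/def2-SVP as the reference, M06-2X/6-31G(d)//B3LYP-D3(BJ)/def2-SVP gives a barrier, counted from the separated molecules, that is 2.9 kcal/mol higher, in electronic energy in the gas phase. The third is that with B3LYP-D3(BJ)/def2-SVP as the reference, PBE0-D3(BJ)/def2-SVP//B3LYP-D3(BJ)/def2-SVP gives a barrier, counted from the separated molecules, that is 1.4 kcal/mol lower, in electronic energy in the gas phase.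

Solvent comes next. For acetonitrile, the barrier, counted from the separated molecules, moves by 0.0 kcal/mol on the way from the gas phase into a conductor-like polarizable continuum model of acetonitrile, at B3LYP-D3(BJ)/def2-SVP, in electronic energy: the two values count as about the same, and the barrier, counted from the separated molecules, moves by 0.2 kcal/mol on the way from the gas phase into the SMD (solvation model based on density) continuum model of acetonitrile, at B3LYP-D3(BJ)/def2-SVP, in electronic energy: the two values count as about the same. For toluene, the barrier, counted from the separated molecules, moves by 0.0 kcal/mol on the way from the gas phase into a conductor-like polarizable continuum model of toluene, at B3LYP-D3(BJ)/def2-SVP, in electronic energy: the two values count as about the same, and the barrier, counted from the separated molecules, moves by 0.8 kcal/mol on the way from the gas phase into the SMD (solvation model based on density) continuum model of toluene, at B3LYP-D3(BJ)/def2-SVP, in electronic energy: the two values count as about the same.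

Now the product end of the path. The blind forecast of -50.0 kcal/mol for the reaction energy in electronic energy between the separate, relaxed molecules of the two sides at ωB97M-V/def2-TZVP//B3LYP-D3(BJ)/def2-SVP in the gas phase proved 12.2 kcal/mol too high. The two sides differ by a -62.2 kcal/mol reaction energy at ωB97M-V/def2-TZVP//B3LYP-D3(BJ)/def2-SVP in the gas phase, in electronic energy, between the separate, relaxed molecules of the two sides. The path itself shows a -55.6 kcal/mol reaction energy at ωB97M-V/def2-TZVP//B3LYP-D3(BJ)/def2-SVP in the gas phase, in electronic energy, between the minima at the two ends of the path. The geometry's own method shows a -52.8 kcal/mol reaction energy at B3LYP-D3(BJ)/def2-SVP in the gas phase, in electronic energy, between the minima at the two ends of the path.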